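Same atoms, same connections on both sides of the step: start and end are drawn alike, and all that changes is the arrangement about the moving bond. Take `c12c(C[C@H](CC1)NC(=O)c1cc(Br)c([nH]1)Br)s[c:1]([NH:4][C:5]([C:7]([OH:2])=O)=[O:6])n2`, compound P, and then `c1cc(/C=C2\SC(=O)NC2=O)ccc1O[CH2:12][C:11](=[O:9])[NH:10][c:13]1[cH:8]ccc(n1)C`, compound Q. The neural network potential OrbMol v2 supplied the energies and geometries. Now to the drawings, looking at the moving part. Each shows a turn around the carbon-nitrogen bond in an N-aryl amide. Alike in both: a carbonyl carbon bonded to a nitrogen, and that nitrogen carries a hydrogen and an aromatic ring carbon. The neighbours are what differ. In compound P, C5 holds C7, the carbon of a carboxylic acid with its hydroxyl oxygen O2, and N4 sits on C1 of a thiazole ring, between the ring nitrogen and the ring sulfur. In compound Q, C11 holds the methylene C12, which leads through an ether oxygen to a benzene ring, and N10 sits on C13 of a pyridine ring, beside the ring nitrogen. Further out, compound P has a dibromopyrrole amide on the saturated ring fused to the thiazole, while compound Q has a methyl on the pyridine and a thiazolidinedione attached through an alkene to the benzene ring.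

Compound P goes first. Gas-phase electronic energy is meant, counted from the starting form. The path goes over a saddle point 21.5 kcal/mol above the start for compound P. A single starting conformer stands behind each barrier. The step of compound P ends 6.9 kcal/mol above its start. At the start C1 of compound P stands on the side of O6, and at the end H4 does. C5-N4 of compound P goes from 1.36 Å at the start to 1.44 Å at the transition state and to 1.36 Å at the end. Next, the contact between the amide hydrogen and the acid group. H4···O2 of compound P reads 3.9 Å at the saddle point, against 2.2 Å at the start and 4.2 Å at the end. The neighbours join in too. A turn about C7-C5 of compound P comes with the motion, and N4-C1 of compound P turns as well on the way.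

On to the pyridine case. The profile carries a barrier of 15.3 kcal/mol for compound Q and a barrier of 11.5 kcal/mol for the way back of compound Q. The end of compound Q lies 3.8 kcal/mol above the start. C13 and H10 of compound Q trade places: C13 is on the side of O9 at the start, H10 at the end. The torsion angle O9-C11-N10-H10 of compound Q moves from about 180° through 68° at the transition state to about 5°. The torsion O9-C11-N10-C13 of compound Q is about 0° at the start, -64° at the saddle point and about 165° at the end. At the saddle point C13 and H10 of compound Q straddle the carbonyl plane and lean toward O9. C11-N10 of compound Q moves from 1.37 Å through 1.44 Å in the transition structure to 1.37 Å. At the start the sum of the three bond angles at N10 of compound Q is 360°, at the saddle point about 340°, at the end 357°. At the saddle point C11-C12 of compound Q comes to 1.51 Å; it is 1.53 Å at the start and 1.53 Å at the end. The group joined through C13-N10 of compound Q turns as well, and a turn about C11-C12 of compound Q comes with the motion. At the saddle point the tilt about C13-N10, counted from flat, of compound Q comes to about 30°; it is about 0° at the start and about 35° at the end.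

A note on where the numbers come from. The potential aims to copy ωB97M-V in def2-TZVPD. About the paths themselves. One way over the top was found in each molecule, and others may exist. Side by side, then. Compound P has the higher barrier, 6.2 kcal/mol above that of compound Q. Back to the drawings for the last note. These molecules differ in more than the groups beside the axis.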